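How high is the barrier of this step, and how does the quoted number vary with the kind of energy and the starting point of the count? In `C/[N:6]=[N+:8](\C)[N-:3]C1CC1.CO[CH:7]=[CH2:4]>>CO[C@H:7]1[N:3](C2CC2)[N:8](C)[N:6](C)[CH2:4]1`, N3 carries the cyclopropyl group, N6 and N8 each carry a methyl group, C7 carries the methoxy group and C4 is a methylene end. As drawn, from left to right, this step is a 1,3-dipolar cycloaddition of an azimine to an alkene. Two bonds form, N6-C4 and N3-C7, and the product holds a ring of five atoms. The N6-N8 double bond drops to a single bond, and the C4-C7 double bond drops to a single bond. The transition state is endo, and its reacting atoms form a ring of five atoms. How high does that saddle point stand? What happens to the number when the kind of energy changes, and what happens when the zero moves?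

For all that follows, unless something else is named, barriers are counted from the separated molecules and given in electronic energy, in the gas phase, at ωB97M-V/def2-TZVP//B3LYP-D3(BJ)/def2-SVP. The saddle point has a barrier that comes to 17.5 kcal/mol above the separated molecules, in electronic energy at ωB97M-V/def2-TZVP//B3LYP-D3(BJ)/def2-SVP in the gas phase. Zero-point energy is the vibrational energy that a molecule keeps even in its lowest vibrational state. With this term included, the saddle point has a barrier that comes to 18.6 kcal/mol above the separated molecules, in electronic energy with zero-point energy at ωB97M-V/def2-TZVP//B3LYP-D3(BJ)/def2-SVP in the gas phase. Enthalpy comes next, with a barrier that comes to 17.9 kcal/mol above the separated molecules, in enthalpy at ωB97M-V/def2-TZVP//B3LYP-D3(BJ)/def2-SVP in the gas phase. The harmonic treatment of free energy brings a barrier that comes to 32.0 kcal/mol above the separated molecules, in free energy (harmonic, 1 atm) at ωB97M-V/def2-TZVP//B3LYP-D3(BJ)/def2-SVP in the gas phase. Treating the low modes after Grimme brings a barrier that comes to 32.1 kcal/mol above the separated molecules, in free energy (low modes after Grimme, 1 atm) at ωB97M-V/def2-TZVP//B3LYP-D3(BJ)/def2-SVP in the gas phase. The standard state is the remaining choice. With the harmonic treatment, the other standard state gives a barrier that comes to 30.1 kcal/mol above the separated molecules, in free energy (harmonic, 1 M) at ωB97M-V/def2-TZVP//B3LYP-D3(BJ)/def2-SVP in the gas phase. With the low modes after Grimme, it gives a barrier that comes to 30.2 kcal/mol above the separated molecules, in free energy (low modes after Grimme, 1 M) at ωB97M-V/def2-TZVP//B3LYP-D3(BJ)/def2-SVP in the gas phase.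

From where is the barrier counted? Everything so far starts from the separated molecules. The two partners also form a complex, and that minimum at the reactant end of the path is a zero of its own. Counted from there, the calculation gives a barrier that comes to 22.4 kcal/mol above the complex of the two partners, in electronic energy at ωB97M-V/def2-TZVP//B3LYP-D3(BJ)/def2-SVP in the gas phase. In free energy with the low modes after Grimme, the same zero gives a barrier that comes to 25.4 kcal/mol above the complex of the two partners, in free energy (low modes after Grimme, 1 M) at ωB97M-V/def2-TZVP//B3LYP-D3(BJ)/def2-SVP in the gas phase. How far apart do the two zeros lie? Counted from the complex of the two partners the barrier in electronic energy at B3LYP-D3(BJ)/def2-SVP in the gas phase is 6.8 kcal/mol higher than counted from the separated molecules. The depth of the complex is no sharp number here: in a double-zeta basis close partners borrow each other's basis functions, and that lowers both the complex and the transition state by a few kcal/mol against the separated molecules.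

Where does the step lead? The step has a reaction energy that comes to -25.5 kcal/mol between the minima at the two ends of the path, in electronic energy at B3LYP-D3(BJ)/def2-SVP in the gas phase. The same path has a reaction energy that comes to -31.5 kcal/mol between the minima at the two ends of the path, in electronic energy at ωB97M-V/def2-TZVP//B3LYP-D3(BJ)/def2-SVP in the gas phase.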